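`C[C:5](=[O:10])[C:3](C1CCCC1)=[C:9]=[O:8].C[C:2]#[CH:7]`

Read from the drawing, a methyl group sits on C5, a cyclopentyl group on C3, a methyl group on C2 and a hydrogen on C7, in `C[C:5](=[O:10])[C:3](C1CCCC1)=[C:9]=[O:8].C[C:2]#[CH:7]>>C[c:5]1[o:10][c:2](C)[cH:7][c:9](=[O:8])[c:3]1C1CCCC1`.

The step drawn here, read from left to right, is a [4+2] cycloaddition of an alpha-oxoketene with an alkyne to a 4H-pyran-4-one.

What is each molecule? The oxoketene `C[C:5](=[O:10])[C:3](=[C:9]=[O:8])C1CCCC1` has C9 with double bonds to C3 and to O8, and C3 is joined by a single bond to the acetyl carbon C5, whose carbonyl oxygen is O10. The alkyne `[CH:7]#[C:2]C` is propyne, with C2 and C7 as the two carbons of its triple bond.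

Which new bonds arise? Two bonds form. O10-C2 joins the acetyl oxygen to the alkyne carbon that bears the methyl group, and C9-C7 joins the ketene carbon to the alkyne carbon that bears the hydrogen.

Which existing bonds change as drawn? C5-C3 rises to a double bond, O10-C5 drops to a single bond, C3-C9 drops to a single bond, and C2-C7 drops from a triple to a double bond.

What ring does the product hold? The product `C[c:2]1[cH:7][c:9](=[O:8])[c:3](C2CCCC2)[c:5](C)[o:10]1` has a six-membered ring of O10, C5, C3, C9, C7 and C2, with O10 between the two carbons that bear methyl groups.

The zero of every barrier is the separated molecules; the level is B3LYP-D3(BJ)/def2-SVP throughout, and the kind of energy is electronic; no structure was relaxed in a solvent model: each such model acts on the gas-phase geometries as they are. This step's barrier stands at 16.3 kcal/mol in the gas phase and at 18.1 kcal/mol in a conductor-like polarizable continuum model of acetonitrile; that makes a shift of +1.8 kcal/mol. Taking the 277 counted steps of the class together, a median shift of +2.6 kcal/mol is found, and a span of +1.4 kcal/mol to +3.3 kcal/mol for eight of ten; this step belongs to those counted and lies within that span. Turning to a further step of this class, the estimate of the barrier in the conductor-like model of acetonitrile is the value in the gas phase plus 2.6 kcal/mol; the margin on that is 1.2 kcal/mol, the farthest that the span runs from its median; the margin tells how well the one medium's barrier can stand in for the other's, nothing on the continuum model's accuracy. With this step's own numbers the rule reads 16.3 kcal/mol plus 2.6 kcal/mol, or 18.9 kcal/mol; in the conductor-like model of acetonitrile the calculation finds 18.1 kcal/mol, a distance of 0.8 kcal/mol, inside the margin; with nothing added the gap would be 1.8 kcal/mol.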